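Start with the drawing: `c1ccc([C:3]#[N+:1][S-:8])cc1.CCS[CH:7]=[CH2:2]>>CCS[C@@H:7]1[S:8][N:1]=[C:3](c2ccccc2)[CH2:2]1`. On the left, C3 carries a phenyl ring and is joined to N1, which bears the positive formal charge; S8 is bonded to N1 and bears the negative one. On the other molecule, C7 carries an ethylthio group through its sulfur, and C2 is a bare methylene end. Two bonds form, C3-C2 and S8-C7, each from one end of the three-atom chain to one carbon of the alkene. C2-C7 drops to a single bond, and N1-C3 drops from a triple to a double bond. The product holds a five-membered ring, with the phenyl ring on one carbon and the ethylthio group on another.

The step drawn here, read from left to right, is a 1,3-dipolar cycloaddition of a nitrile sulfide to an alkene.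

What has to be known before anyone quotes "the barrier" of this step? How high does the saddle point stand? Counted from where? And with which method?

Any height needs a convention: what follows is electronic energy at ωB97M-V/def2-TZVP on geometries from B3LYP-D3(BJ)/def2-SVP in the gas phase, with each barrier counted from the separated molecules, wherever nothing else is named. For the step as drawn, the calculation finds a barrier that comes to 8.1 kcal/mol in electronic energy above the separated molecules at ωB97M-V/def2-TZVP//B3LYP-D3(BJ)/def2-SVP in the gas phase.

Is the separated pair the only sensible place to start counting? The two partners also form a complex, and that minimum has its own claim to be the starting point. The same saddle point then carries a barrier that comes to 16.3 kcal/mol in electronic energy above the complex of the two partners at ωB97M-V/def2-TZVP//B3LYP-D3(BJ)/def2-SVP in the gas phase.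

How far apart do the two starting points lie on the method that produced the geometries? Counted from the complex of the two partners the barrier in electronic energy at B3LYP-D3(BJ)/def2-SVP in the gas phase is 10.8 kcal/mol higher than counted from the separated molecules. Keep basis-set superposition in mind: with a double-zeta basis, partners that sit close use each other's basis functions, so the complex and the saddle point both come out a few kcal/mol too low relative to the separated molecules.

Now return to the separated molecules and hold the atoms still. What does a change of method do to the figure? Keeping the structures of the saddle point and of the minima on both sides as B3LYP-D3(BJ)/def2-SVP gave them, the barrier in electronic energy above the separated molecules in the gas phase is 2.0 kcal/mol at B3LYP-D3(BJ)/def2-SVP, 4.6 kcal/mol at B3LYP-D3(BJ)/def2-TZVP, 7.9 kcal/mol at M06-2X/6-311+G(d,p) and 8.1 kcal/mol at ωB97M-V/def2-TZVP.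

Measured against the method of the geometries, what does each change amount to? First, from B3LYP-D3(BJ)/def2-SVP to B3LYP-D3(BJ)/def2-TZVP//B3LYP-D3(BJ)/def2-SVP the barrier, counted from the separated molecules, rises by 2.6 kcal/mol; both barriers are in electronic energy in the gas phase. Second, from B3LYP-D3(BJ)/def2-SVP to M06-2X/6-311+G(d,p)//B3LYP-D3(BJ)/def2-SVP the barrier, counted from the separated molecules, rises by 5.9 kcal/mol; both barriers are in electronic energy in the gas phase.

Where does the step lead once the ring has closed? The step carries a -33.5 kcal/mol reaction energy in electronic energy between the minima at the two ends of the path at B3LYP-D3(BJ)/def2-SVP in the gas phase. The step shows a -43.3 kcal/mol reaction energy in electronic energy between the minima at the two ends of the path at ωB97M-V/def2-TZVP//B3LYP-D3(BJ)/def2-SVP in the gas phase.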